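We stand at the reactant end of the path, with the two molecules on the board exactly as drawn. The reaction we want to follow is `Clc1ccc(/[CH:1]=[S+:7]/[O-:8])cc1.Cl[C:4]#[CH:2]>>Clc1ccc([C@H:1]2[S:7][O:8][C:4](Cl)=[CH:2]2)cc1`.

Let us read the left side slowly. In `[O-:8]/[S+:7]=[CH:1]/c1ccc(Cl)cc1`, C1 carries one hydrogen and the chlorophenyl ring, and it is double-bonded to S7. S7 holds a formal positive charge and is joined to O8, which holds a formal negative charge. The other molecule, `[CH:2]#[C:4]Cl`, has a triple bond between C2, which carries the hydrogen, and C4, which carries the chlorine. As drawn, from left to right, this step is a 1,3-dipolar cycloaddition of a sulfine (a thiocarbonyl oxide) to an alkyne.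

Now the right side. The drawn product `Cl[C:4]1=[CH:2][C@@H:1](c2ccc(Cl)cc2)[S:7][O:8]1` is a ring of five atoms, and going round it we meet C1, S7, O8, C4 and C2. S7 and O8 stay joined to each other and carry no formal charge here. C1 keeps its hydrogen and its chlorophenyl ring, and with four different neighbours it is a stereocentre as drawn. C4 keeps its chlorine, and C2 keeps its hydrogen.

Comparing the two sides, we see that two bonds form. C1-C2 is one new bond, and O8-C4 is the other. C1-S7 drops to a single bond. C2-C4 drops to a double bond.

We need two conventions on the board for what comes next. Unless something else is named, an energy here is an electronic energy at B3LYP-D3(BJ)/def2-SVP in the gas phase, and a barrier is counted from the complex of the two partners. By bond order is meant the Wiberg bond order in the IAO basis.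

Where along the path does the transition state lie? The transition state comes at 35% of the stretch of the path in which the bonds change, and judged by how far the bond changes have come, the transition state is early.

How high does that saddle point stand? The calculation finds a 15.1 kcal/mol barrier in electronic energy above the complex of the two partners at B3LYP-D3(BJ)/def2-SVP in the gas phase. Right beside it we write a 21.9 kcal/mol barrier in electronic energy above the complex of the two partners at ωB97M-V/def2-TZVP//B3LYP-D3(BJ)/def2-SVP in the gas phase.

In how many stages does the path run? The path runs in one stage.

Our eyes now go to the atom pairs C1 and C2, O8 and C4: at 49% of the stretch of the path in which the bonds change the electronic energy at B3LYP-D3(BJ)/def2-SVP in the gas phase is 11.2 kcal/mol above the complex of the two partners, with C1-C2 at 2.06 Å (bond order 0.55), O8-C4 at 2.02 Å (0.45).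

We stay with the same two pairs, C1 and C2, O8 and C4: at 98% of that stretch the energy is -46.8 kcal/mol, with C1-C2 at 1.62 Å (bond order 0.95), O8-C4 at 1.42 Å (1.01).

The point at 98% of that stretch is not the path's end: its energy stands 15.6 kcal/mol above the minimum at the product end of the path. The calculation gives a reaction energy of -62.4 kcal/mol in electronic energy between the minima at the two ends of the path at B3LYP-D3(BJ)/def2-SVP in the gas phase. Oxidised sulfur needs a larger basis than def2-SVP. This step's reaction energy is better taken from ωB97M-V/def2-TZVP, which on the same geometries gives -55.2 kcal/mol.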